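In the reaction `COC(=O)C[C:9](=[CH2:3])[CH2:2][O:7][C:8](OC)=[CH2:1]>>COC(=O)C[C:9]([CH2:3][CH2:1][C:8](OC)=[O:7])=[CH2:2]`, the reactant carries two oxygen substituents on one alkene carbon: C8 bears the methoxy group and O7, and its double bond runs to the terminal methylene carbon C1. O7 links C8 to the methylene carbon C2, and C2 is attached to C9. C9 is the inner carbon of a second alkene, whose terminal methylene carbon is C3, and it also holds a methylene group that leads to a methyl ester. That ester group is drawn unchanged on both sides of the reaction. Reading along the chain gives C1, C8, O7, C2, C9 and C3: six atoms, with a double bond at each end and the single carbon-oxygen bond O7-C2 in the middle. C1 and C3 are unbonded in the reactant and joined in the product, so the step must link the two ends of this chain and cut its middle. In the product, C8 carries the methoxy group and a carbonyl oxygen, which makes it the carbon of a second methyl ester. The alkene at C9 now runs to C2, and C3 is a saturated methylene carbon joined to C1. Nothing leaves and nothing is added: reactant and product are isomers. At the transition state the reacting atoms form a ring of six atoms, in a boat shape. What remains is the height of that saddle point.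

No structure was relaxed in a solvent: each number there rests on single points at the gas-phase geometries and is set against the gas phase; energies are electronic, at B3LYP-D3(BJ)/def2-SVP, the barrier counted from the minimum at the reactant end of the path; 0.5 kcal/mol or less counts as about the same. For this rearrangement, the calculation finds a barrier of 23.0 kcal/mol in the gas phase. In the conductor-like model acetonitrile raises the barrier by 0.3 kcal/mol and toluene raises it by 0.2 kcal/mol: both count as about the same as in the gas phase. In SMD acetonitrile raises the barrier by 0.2 kcal/mol and toluene lowers it by 0.4 kcal/mol: both count as about the same as in the gas phase. The two continuum models part most for toluene: SMD gives a barrier 0.6 kcal/mol lower than the conductor-like model. By charge is meant the IAO charge. The labelled atoms are the terminal methylene carbons C1 and C3, the methoxy-bearing carbon C8, the oxygen O7, the methylene carbon C2 and the alkene carbon C9; at them C1-C3 forms, O7-C2 breaks, C8-O7 and C2-C9 each rise to a double bond, and C1-C8 and C9-C3 each drop to a single bond. At the transition state the labelled atoms bear about as much charge, signs aside, as at the reactant end of the path. In every 100 steps computed alike whose labelled atoms bear about as much charge, signs aside, at the transition state, acetonitrile in the conductor-like model lowers the barrier in 51, raises it in 16 and leaves it about the same in 33: this step belongs to the 33 with about the same barrier; in SMD acetonitrile leaves this step's barrier about the same.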